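The one substituent on the six reacting atoms of `[CH2:8]=[CH:4][O:7][CH2:6]/[CH:1]=[CH:5]\c1cccnc1` is a pyridine ring, and it stands on C5. The ring is bonded through a carbon separated from the ring nitrogen by one further ring carbon, and none of its atoms belongs to the reacting set. C5 also carries one hydrogen and is joined by a double bond to C1, which carries one hydrogen and is bonded to C6, a methylene carbon. The pyridine ring and C6 are drawn on the same side of this double bond. C6 is bonded to O7, the ether oxygen. The other bond of O7 goes to C4, which carries one hydrogen and is joined by a double bond to C8, a methylene end with two hydrogens. The molecule is thus an ether with a vinyl group on one side of O7 and, on the other, a three-carbon chain that ends in the carbon bearing the pyridine ring.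

The six atoms C8, C4, O7, C6, C1 and C5 form the ring of the boat-shaped saddle point. In the one step, the new bond C8-C5 forms and O7-C6 breaks. C4-O7 rises to a double bond and C6-C1 rises to a double bond, while C8-C4 drops to a single bond and C1-C5 drops to a single bond.

The product is the aldehyde `[CH2:6]=[CH:1][C@H:5]([CH2:8][CH:4]=[O:7])c1cccnc1`, an isomer of the ether. The pyridine ring stays on C5 and is drawn unchanged. C5 keeps its hydrogen and now bears four different groups, and it is drawn with one configuration. These are the hydrogen, the pyridine ring, a vinyl group made of C1 and C6, with C6 as its methylene end, and the methylene carbon C8. C8 leads on to C4, the aldehyde carbon, which keeps its hydrogen and holds O7 as the carbonyl oxygen.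

A card of this reaction's class is counted over 49 reactions that we have computed ourselves, each with a path that joins its two ends; each is, as drawn, a Claisen-type [3,3]-sigmatropic rearrangement of an allyl vinyl or allyl aryl ether, sulfide or amine; all of them are computed here along the path that passes through a boat-shaped saddle point, start from a 6-substituted allyl vinyl ether, and vary in the (Z) group on the end carbon of the allyl part. Energies are electronic energies at ωB97M-V/def2-TZVP//B3LYP-D3(BJ)/def2-SVP in the gas phase; a barrier counts from the minimum at the reactant end of the path. The card's median barrier is 39.8 kcal/mol, and eight of ten of its barriers lie between 37.4 kcal/mol and 41.1 kcal/mol. Tried on its own members, each left out in turn, the median of the others misses the calculated barrier by 1.4 kcal/mol on the mean; 82% of these estimates lie within two kcal/mol. Left out in its turn, this reaction is given 39.6 kcal/mol. The barrier from the calculation itself is 40.3 kcal/mol. Against the card's middle eight tenths this barrier lies inside the span. The estimate missed by 0.7 kcal/mol, too low; that is smaller than the card's mean error of 1.4 kcal/mol. At the saddle point, for C8-C5 eight of ten of the card's reactions have 2.44 Å to 2.52 Å, the card estimates 2.49 Å, and the calculation gives 2.50 Å; for O7-C6 eight of ten of the card's reactions have 1.97 Å to 2.10 Å, the card estimates 2.03 Å, and the calculation gives 2.03 Å. As judged by how far its bonds have changed, the saddle point is central.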